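`COC(=O)CC(C)(C)[C:5]#[CH:8].C[S:3][OH:2]>>COC(=O)CC(C)(C)[C:5](=[CH2:8])[S@@:3](C)=[O:2]`

`CC(C)(c1cccc(Cl)c1)[C:5]#[CH:8].C[S:3][OH:2]>>CC(C)(c1cccc(Cl)c1)[C:5](=[CH2:8])[S@@:3](C)=[O:2]`

Read from left to right, both reactions drawn here are of one class: each is a syn addition of a sulfenic acid to an alkyne over five centres, giving the vinyl sulfoxide.

Both reactions share one partner and one reacting unit. The partner is methanesulfenic acid, `C[S:3][OH:2]`, in which S3 carries a methyl group and the hydroxyl oxygen O2 with its hydrogen H2. The other molecule in each reaction is a terminal alkyne: C8 is the end carbon and bears one hydrogen, and C5 is triply bonded to C8 and joined to a quaternary carbon that carries two methyl groups. Two bonds form and one breaks, the same in both reactions: C8-H2 forms, C5-S3 forms, and O2-H2 breaks. H2 thus passes from oxygen to C8. C8-C5, triple in the alkyne, is drawn double in the product. S3 stays bonded to O2 and to its methyl group, and S3-O2, single in the acid, is drawn double in the product.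

The one changed group is the third substituent on the quaternary carbon. In the (methoxycarbonyl)methyl member it is a methylene unit bonded to the carbonyl carbon of a methyl ester; in the 3-chlorophenyl member it is a phenyl ring bonded directly to the quaternary carbon, with chlorine meta to that bond. In either member the group stands on no reacting atom: the quaternary carbon lies between it and C5. Each product is a vinyl sulfoxide: C5 bears S3 and the quaternary carbon, C8 is a terminal methylene carbon holding the former H2 and its original hydrogen, and S3 is the sulfoxide sulfur.

The numbers compared are barriers at B3LYP-D3(BJ)/def2-SVP in the gas phase; a barrier means, for both members, the height above the separated molecules; a gap is called only where it is larger than 1.0 kcal/mol; both kinds of energy are computed on one set of geometries, optimised at B3LYP-D3(BJ)/def2-SVP, with the harmonic frequencies from there; the free energies are for 298.15 K, each molecule taken as an ideal gas at 1 atm; at the saddle point the two molecules move as one: of two molecules' translation and rotation only one molecule's is left, and the free energy counts that loss where the electronic energy does not.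

In electronic energy one finds a barrier of 5.0 kcal/mol for the (methoxycarbonyl)methyl member and of 3.2 kcal/mol for the 3-chlorophenyl member; the 3-chlorophenyl member's is the lower by 1.8 kcal/mol.

The (methoxycarbonyl)methyl member comes to a barrier of 17.1 kcal/mol in free energy, the 3-chlorophenyl member to one of 15.8 kcal/mol, a gap of 1.3 kcal/mol with the 3-chlorophenyl member as the lower.

The (methoxycarbonyl)methyl member's barrier moves by +12.1 kcal/mol from electronic energy to free energy, the 3-chlorophenyl member's by +12.6 kcal/mol; the gap between the two, counted as the 3-chlorophenyl member's barrier less the (methoxycarbonyl)methyl member's, changes from -1.8 kcal/mol to -1.3 kcal/mol, by 0.5 kcal/mol.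

Taking the counted pairs of the class together, 274 pairs of 197 reactions, barriers move by 10.3 kcal/mol in the median, gaps by 0.3 kcal/mol, each taken without its sign; in eight of ten pairs the gap moves by 0.7 kcal/mol at most; counted over the 119 pairs whose gap is called in electronic energy: the same order in free energy in 101, the other order in none, too close to call in 18; the count takes in this pair too.

When a further pair of the class is taken up, take the gap in electronic energy as the estimate of the gap in free energy, usually to within 0.7 kcal/mol; against a gap's 0.3 kcal/mol, a barrier's own median move is 10.3 kcal/mol: twice as much or more; what is counted is what the change of the kind of energy does to a pair's gap, not the error of the harmonic treatment.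

Worked on this pair: a move of 0.5 kcal/mol, within the allowance of 0.7 kcal/mol; the 3-chlorophenyl member has the lower barrier in electronic energy and in free energy alike: the order holds.

How often such an estimate holds was counted on some computed cases of the class; for further cases it may hold less often.

B3LYP-D3(BJ)/def2-SVP puts the electronic barriers too low: on the same geometries ωB97M-V/def2-TZVP gives 12.8 kcal/mol for the (methoxycarbonyl)methyl member and 9.5 kcal/mol for the 3-chlorophenyl member.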